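Take the reactant, `C[SiH2:3][CH2:5]/[CH:8]=[CH:1]/Cc1ccccc1`, and start with what sits on the reacting atoms. Si3 carries a methyl group and two hydrogens, and it is bonded to the methylene carbon C5. C5 is joined to C8, C8 is double-bonded to C1, and C1 carries a benzyl group. Now compare the product, `C[SiH2:3][C@@H:1](Cc1ccccc1)[CH:8]=[CH2:5]`: where is the silicon? On C1, and the double bond now ends at C5. As drawn, from left to right, this step is a 1,3-silyl shift of an allylsilane.

What must you change to get there? Si3-C1 forms and Si3-C5 breaks. C5-C8 rises to a double bond, and C8-C1 drops to a single bond. That gives you several questions. Does the path pass through anything on the way? How long are the two silicon-carbon bonds at the top? Which of them has come further? How high is the climb, and where does it end?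

Take the path. Along the path the bonds change in one stage. And the top of it? The optimised structure has 2.34 Å for Si3-C1 and 2.33 Å for Si3-C5 at the transition state.

Distances alone leave the progress of each bond open, so you turn to bond orders. By bond order is meant the Wiberg bond order in the IAO basis, by charge the IAO charge, at B3LYP-D3(BJ)/def2-SVP. Here you meet an Si3-C1 bond order of 0.26 at the transition state and an Si3-C5 bond order of 0.25. The carbon chain shows a C5-C8 bond order of 1.28 and a C8-C1 bond order of 1.30. How far has each silicon-carbon bond travelled? Si3-C1 has made 27% of its change in bond order, and Si3-C5 has made 74% of its change in bond order. At the transition state, Si3-C1 is less advanced than Si3-C5.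

Where does that place the structure between the two ends? The two forming and breaking bonds have made 51% of their change in bond order on average at the transition state, with a synchronicity of 0.54 at the transition state. The transition state is central.

Now for the height of the climb. Barriers are counted from the reactant at its lowest located minimum; unless something else is named they are given in electronic energy, in the gas phase, at ωB97M-V/def2-TZVP//B3LYP-D3(BJ)/def2-SVP. The calculation gives a barrier in electronic energy above the reactant at its lowest located minimum at ωB97M-V/def2-TZVP//B3LYP-D3(BJ)/def2-SVP in the gas phase that comes to 50.6 kcal/mol. And where does the step end, once you are over the top? You arrive at a reaction energy in electronic energy between the separate, relaxed molecules of the two sides at ωB97M-V/def2-TZVP//B3LYP-D3(BJ)/def2-SVP in the gas phase that comes to 3.7 kcal/mol.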